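`F[C:7]1=[CH:9][CH:2]=[CH:6][C@H:3]1[SiH3:8]>>F[C@:7]1([SiH3:8])[CH:9]=[CH:2][CH:6]=[CH:3]1`

`C1CC1[C:7]1=[CH:9][CH:2]=[CH:6][C@@H:3]1[SiH3:8]>>C1CC1[C@:7]1([SiH3:8])[CH:3]=[CH:6][CH:2]=[CH:9]1`

As drawn, from left to right, either reaction is a [1,5]-sigmatropic shift of a silyl group around a cyclopentadiene ring.

One group is the whole change between the two structures: the fluoro member has a fluorine on C7, the cyclopropyl member a cyclopropyl ring bonded to C7 through one of its carbons. Each reactant is a cyclopentadiene, a five-membered carbon ring with two double bonds. The ring runs C3, C7, C9, C2, C6 and back to C3. C3 is the saturated ring carbon; it carries one hydrogen and the silyl group, through Si8. C7-C9 and C2-C6 are drawn double. In both reactions, Si8-C7 forms and Si8-C3 breaks. C7-C9 drops to a single bond, C2-C6 drops to a single bond, C3-C6 rises to a double bond and C9-C2 rises to a double bond. The changed group sits directly on C7, an atom that gains a bond, and C7 is next to C3, the atom that loses one. Each product is a cyclopentadiene again, now with C7 as the saturated ring carbon, carrying the silyl group and the fluorine or the cyclopropyl ring.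

Gaps of 1.0 kcal/mol or less are left uncalled; the energies at both levels rest on the geometries optimised at B3LYP-D3(BJ)/def2-SVP; a barrier means, for both members, the height above the reactant at its lowest located minimum; all barriers here are electronic energies in the gas phase.

At B3LYP-D3(BJ)/def2-SVP, the fluoro member has a barrier of 19.8 kcal/mol and the cyclopropyl member one of 15.3 kcal/mol; the gap is 4.5 kcal/mol, and the lower barrier is the cyclopropyl member's.

The fluoro member comes to a barrier of 18.2 kcal/mol at ωB97M-V/def2-TZVP, the cyclopropyl member to one of 13.5 kcal/mol; the gap is 4.7 kcal/mol, and the lower barrier is the cyclopropyl member's.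

Between B3LYP-D3(BJ)/def2-SVP and ωB97M-V/def2-TZVP the two barriers move by -1.6 kcal/mol (the fluoro member) and -1.8 kcal/mol (the cyclopropyl member); taken as the cyclopropyl member's barrier less the fluoro member's, the gap is -4.5 kcal/mol at B3LYP-D3(BJ)/def2-SVP and -4.7 kcal/mol at ωB97M-V/def2-TZVP, a move of 0.2 kcal/mol.

Over 132 counted pairs, made of 107 reactions of this class, 1.8 kcal/mol is the median size of a barrier's move and 0.6 kcal/mol that of a gap's; eight of ten gaps move by 1.0 kcal/mol or less; among the 98 pairs with a called gap at B3LYP-D3(BJ)/def2-SVP the order is the same at ωB97M-V/def2-TZVP for 96, the other way round for none and too close to call for 2; this pair is among those counted.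

As for a further pair of this class, the gap at B3LYP-D3(BJ)/def2-SVP stands for the gap at ωB97M-V/def2-TZVP, give or take 1.0 kcal/mol in eight cases of ten; a barrier by itself moves by 1.8 kcal/mol in the median, at least twice as far as a gap (0.6 kcal/mol); how true either level is lies outside these numbers.

Here the gap moves by 0.2 kcal/mol, which is within the allowance of 1.0 kcal/mol; the order of the two holds, with the cyclopropyl member the lower at B3LYP-D3(BJ)/def2-SVP as at ωB97M-V/def2-TZVP.

How often such an estimate holds was counted on some computed cases of the class; for further cases it may hold less often.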